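`Br/[CH:6]=[CH:2]/[CH:4]=[CH2:8].NC(=O)[CH:5]=[CH2:7]`

Two bonds have to be made, C8-C7 and C6-C5, and both are new bonds between the two molecules. C8 and C6 are the ends of the four-carbon chain of `Br/[CH:6]=[CH:2]/[CH:4]=[CH2:8]`, where C6 carries the bromine. C7 and C5 are the two alkene carbons of `NC(=O)[CH:5]=[CH2:7]`, where C5 carries the amide group.

What becomes of the double bonds as drawn? C8-C4 drops to a single bond, C2-C6 drops to a single bond, and C7-C5 drops to a single bond. C4-C2, the middle bond of the chain, rises to a double bond. The product is `NC(=O)[C@@H:5]1[C@H:6](Br)[CH:2]=[CH:4][CH2:8][CH2:7]1`, a cyclohexene with the bromine and the amide group on neighbouring ring carbons.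

What shape does the saddle point have? The reacting atoms form a ring of six atoms there, C8, C4, C2, C6, C5 and C7; the chain of the bromodiene is s-cis and the approach is endo.

From where is the climb counted, and where were the structures found? For everything below, barriers are counted from the separated molecules; unless something else is named they are given in electronic energy, in the gas phase, at B3LYP-D3(BJ)/def2-SVP. The saddle point and the minima on both sides were optimised at that level, and each other level is a single point on those structures.

How high is the saddle point at the level of the geometries? The calculation finds a barrier in electronic energy above the separated molecules at B3LYP-D3(BJ)/def2-SVP in the gas phase that comes to 8.8 kcal/mol. For the whole step it finds a reaction energy of -48.6 kcal/mol in electronic energy between the separate, relaxed molecules of the two sides at B3LYP-D3(BJ)/def2-SVP in the gas phase.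

What does the next level give on the same structures? There the step has a barrier in electronic energy above the separated molecules at B3LYP/6-31G(d)//B3LYP-D3(BJ)/def2-SVP in the gas phase that comes to 19.9 kcal/mol. As for the difference, set against B3LYP-D3(BJ)/def2-SVP, B3LYP/6-31G(d)//B3LYP-D3(BJ)/def2-SVP raises the barrier, counted from the separated molecules, by 11.1 kcal/mol, both in electronic energy in the gas phase. The step as a whole comes out with a reaction energy of -39.1 kcal/mol in electronic energy between the separate, relaxed molecules of the two sides at B3LYP/6-31G(d)//B3LYP-D3(BJ)/def2-SVP in the gas phase.

What does the remaining level give? Its single points yield a barrier in electronic energy above the separated molecules at PBE0-D3(BJ)/def2-TZVP//B3LYP-D3(BJ)/def2-SVP in the gas phase that comes to 10.3 kcal/mol, and for the two sides a reaction energy of -51.7 kcal/mol in electronic energy between the separate, relaxed molecules of the two sides at PBE0-D3(BJ)/def2-TZVP//B3LYP-D3(BJ)/def2-SVP in the gas phase. How does this barrier stand against the one at the level of the geometries? Set against B3LYP-D3(BJ)/def2-SVP, PBE0-D3(BJ)/def2-TZVP//B3LYP-D3(BJ)/def2-SVP raises the barrier, counted from the separated molecules, by 1.5 kcal/mol, both in electronic energy in the gas phase.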